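Student: How high is the barrier of this step, and how far does that number differ from one level of theory to another?

Tutor: In `CCC[C:2]#[N+:9][S-:6].c1coc([CH:5]=[CH2:7])c1>>CCC[C:2]1=[N:9][S:6][CH2:7][C@H:5]1c1ccco1`, the bonds to be made are C2-C5 and S6-C7. No bond breaks in the drawing, but two others change. C5-C7 drops to a single bond. C2-N9 is drawn as a triple bond on the left and as a double bond on the right. Now read the atoms in the product: C2, N9, S6, C7 and C5 make a ring of five atoms. C2 carries the propyl chain and C5 carries the furan ring.

The step drawn here, read from left to right, is a 1,3-dipolar cycloaddition of a nitrile sulfide to an alkene.

Let us be careful about where the numbers stand. The saddle point and the minima on both sides were optimised at B3LYP-D3(BJ)/def2-SVP. Every other level we meet is a single point on those geometries. That leaves two open questions. How high is the saddle point, and where does the product lie? And what does each of the other levels say to the same two questions?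

Start with the convention: unless something else is named, an energy here is an electronic energy at B3LYP-D3(BJ)/def2-SVP in the gas phase, and a barrier is counted from the separated molecules. For the saddle point, the calculation gives a barrier of 3.1 kcal/mol in electronic energy above the separated molecules at B3LYP-D3(BJ)/def2-SVP in the gas phase. The product side of the step comes with a reaction energy in electronic energy between the separate, relaxed molecules of the two sides at B3LYP-D3(BJ)/def2-SVP in the gas phase that comes to -39.1 kcal/mol.

Take the functionals one after another, and begin with the one of the geometries, now with its dispersion term left out. What does it say about the saddle point? Its single point yields a barrier of 14.3 kcal/mol in electronic energy above the separated molecules at B3LYP/def2-SVP//B3LYP-D3(BJ)/def2-SVP in the gas phase. For the whole step we have a reaction energy in electronic energy between the separate, relaxed molecules of the two sides at B3LYP/def2-SVP//B3LYP-D3(BJ)/def2-SVP in the gas phase that comes to -29.3 kcal/mol. Put the two barriers side by side: set against B3LYP-D3(BJ)/def2-SVP, B3LYP/def2-SVP//B3LYP-D3(BJ)/def2-SVP raises the barrier, counted from the separated molecules, by 11.2 kcal/mol, both in electronic energy in the gas phase.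

Next comes a different functional, on the same basis set. What is its answer? The saddle point is given a barrier of 2.1 kcal/mol in electronic energy above the separated molecules at PBE0-D3(BJ)/def2-SVP//B3LYP-D3(BJ)/def2-SVP in the gas phase. The step as a whole has a reaction energy in electronic energy between the separate, relaxed molecules of the two sides at PBE0-D3(BJ)/def2-SVP//B3LYP-D3(BJ)/def2-SVP in the gas phase that comes to -48.2 kcal/mol. Here the comparison runs like this: set against B3LYP-D3(BJ)/def2-SVP, PBE0-D3(BJ)/def2-SVP//B3LYP-D3(BJ)/def2-SVP moves the barrier, counted from the separated molecules, by 1.0 kcal/mol, which counts as about the same, both in electronic energy in the gas phase.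

Now keep that functional and change the basis set. Here the saddle point has a barrier of 4.5 kcal/mol in electronic energy above the separated molecules at PBE0-D3(BJ)/def2-TZVP//B3LYP-D3(BJ)/def2-SVP in the gas phase. On the side of the product we find a reaction energy in electronic energy between the separate, relaxed molecules of the two sides at PBE0-D3(BJ)/def2-TZVP//B3LYP-D3(BJ)/def2-SVP in the gas phase that comes to -46.1 kcal/mol. Against the level of the geometries, set against B3LYP-D3(BJ)/def2-SVP, PBE0-D3(BJ)/def2-TZVP//B3LYP-D3(BJ)/def2-SVP raises the barrier, counted from the separated molecules, by 1.4 kcal/mol, both in electronic energy in the gas phase.

One case remains, with that same basis set and another functional. Its single point on the saddle point yields a barrier of 7.2 kcal/mol in electronic energy above the separated molecules at ωB97M-V/def2-TZVP//B3LYP-D3(BJ)/def2-SVP in the gas phase. For the step from end to end, there is a reaction energy in electronic energy between the separate, relaxed molecules of the two sides at ωB97M-V/def2-TZVP//B3LYP-D3(BJ)/def2-SVP in the gas phase that comes to -47.0 kcal/mol. The last comparison is this one: set against B3LYP-D3(BJ)/def2-SVP, ωB97M-V/def2-TZVP//B3LYP-D3(BJ)/def2-SVP raises the barrier, counted from the separated molecules, by 4.1 kcal/mol, both in electronic energy in the gas phase.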